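A: `C[CH:3]=[N+:6]=[CH-:5].N[CH:12]=O>>C[CH:3]([N:6]=[CH2:5])[C:12](N)=O` is the first reaction and `[CH-:1]=[NH2+:13].[H]/N=[C:9](/ON)[NH:10]C>>[H]/N=[C:9](/ON)[CH:1]([NH:10]C)[NH2:13]` is the second reaction.
B: Start with the first, and name what C5 and N6 carry.
A: One partner is `C[CH:3]=[N+:6]=[CH-:5]`, a chain of three cumulated atoms. C5 at the end holds one hydrogen and a formal negative charge. N6 in the middle holds the formal positive charge, and C3 holds one hydrogen and a methyl group. The other partner is formamide, `N[CH:12]=O`. C12 is its carbonyl carbon, bonded to oxygen, to an amino group and to H12.
B: Say where H12 ends up.
A: H12 leaves the carbonyl carbon and goes to the charged end of the chain. C12-H12 breaks and C5-H12 forms. The carbonyl carbon, freed of its hydrogen, attaches at the other end of the chain: C3-C12 forms. C3-N6 drops to a single bond.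
B: Describe the groups on C3 in the product.
A: In `C[CH:3]([N:6]=[CH2:5])[C:12](N)=O` C3 is a saturated carbon with four different neighbours: its hydrogen, the methyl group, N6 and the carboxamide group. N6 is still doubly bonded to C5, which is now a methylene end, and both formal charges are gone. The amide keeps its oxygen and its amino group untouched.
B: Count the bonds to hydrogen on C5, C3, C12 and the rest, at the start.
A: The charged chain has five: one on C5, one on C3 and three in the methyl group. Formamide has three: two on the amino nitrogen and the one from C12 to H12. Eight in all.
A: The level is ωB97M-V/def2-TZVP on geometries from B3LYP-D3(BJ)/def2-SVP in the gas phase throughout; each barrier is counted from the separated molecules. A frequency calculation at B3LYP-D3(BJ)/def2-SVP gives the zero-point and thermal terms; the temperature is 298.15 K. The barrier of the first reaction, kind by kind, in kcal/mol: 22.9 (electronic energy), 22.3 (with zero-point energy), 21.5 (enthalpy), 34.4 (free energy, harmonic, 1 atm), 32.6 (free energy, low modes after Grimme, 1 M).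
B: Now the second reaction; name what sits on C9.
A: One partner is `[CH-:1]=[NH2+:13]`. C1 carries one hydrogen and a formal negative charge and is doubly bonded to N13, which carries two hydrogens and the formal positive charge. The other partner is `[H]/N=[C:9](/ON)[NH:10]C`. C9 there is doubly bonded to an imino nitrogen that bears a hydrogen. It is singly bonded to the oxygen of an aminooxy group and to N10, the nitrogen of a methylamino group.
B: Tell me what happens between N10 and C9.
A: C1 goes in between them. N10-C9 breaks, C1-C9 forms and C1-N10 forms. C1-N13 drops to a single bond, and the two formal charges vanish. At the saddle point three of the four named atoms form a ring, and a bond that changes lies outside it.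
B: List the groups on C1 in the product.
A: In `[H]/N=[C:9](/ON)[CH:1]([NH:10]C)[NH2:13]` C1 is saturated: it holds its hydrogen, the amino group of N13, the methylamino group of N10 and C9. C9 keeps the imino nitrogen and the aminooxy group. Every hydrogen stays on the atom where it began. The charged partner has three bonds to hydrogen. The other has seven: one on the imino nitrogen, one on N10, three in the methyl group and two on the aminooxy nitrogen. Ten in all.
A: The second reaction's barrier in kcal/mol: electronic energy 19.0; with zero-point energy 20.0; enthalpy 19.0; free energy (harmonic, 1 atm) 32.0; free energy (low modes after Grimme, 1 M) 30.2. From 1 atm to 1 M both free-energy barriers fall by 1.9 kcal/mol at 298.15 K (RT ln 24.46): in each reaction two molecules become one saddle point. What is left of the last step once the standard state is set aside, +0.1 in the first reaction and +0.1 kcal/mol in the second, is the low modes' treatment after Grimme.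
B: Compare the two charged partners, group by group.
A: Each has a carbon with one hydrogen and a formal negative charge, doubly bonded to a nitrogen with a formal positive charge. In each product both charges are gone and a carbon-nitrogen double bond has turned single. The charged nitrogen of the chain is bonded on to another carbon; the other charged nitrogen ends in two hydrogens. The neutral partners differ too: an amide with a formyl hydrogen against a carbon that bears three heteroatom groups. The new bonds land on two different carbons of the chain in one case and on a single carbon in the other. Read from the drawings, one or more of the bonds that form or break in the first reaction end at a hydrogen atom, in the second reaction none does; both start from two molecules and end as one.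
B: The formyl hydrogen transfer and the carbon insertion now stand next to each other.
A: For the hydrogen transfer with carbon-carbon coupling and the insertion into the carbon-nitrogen bond, the first reaction's barrier is the higher in both: by 3.9 kcal/mol in electronic energy and by 2.4 kcal/mol in free energy (low modes after Grimme, 1 M), a gap narrower by 1.5 kcal/mol.
B: H12 goes from C12 to C5, carbon to carbon; place the transfer among its kin.
A: Taking the carbon-to-carbon hydrogen transfer by itself, among the 275 reactions from two molecules, where a hydrogen goes from carbon to carbon, the zero-point step has a median of -0.4 and its first and last tenth at -1.3 and +0.4 kcal/mol: the first reaction's, -0.6 kcal/mol, lies between these two tenths. In the insertion every hydrogen is a bystander, and the second reaction's zero-point step, +1.0 kcal/mol, lies between the first and the last tenth of the 528 reactions from two molecules with no hydrogen among the atoms whose bonds form or break: median +1.4, first and last tenth +0.3 and +2.2 kcal/mol.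
B: Put the formyl hydrogen and the methylamino group side by side once again.
A: With both drawings in view, adding zero-point energy moves the first reaction's barrier by -0.6 and the second reaction's by +1.0 kcal/mol: the first reaction's step is the lower by 1.6 kcal/mol. Eight bonds to hydrogen were counted off the first drawing and ten off the second, and the first reaction has eight modes above 2,500 cm-1 in the two separate molecules and seven at the saddle point; the second has ten and ten; in both the first count equals the number of bonds to hydrogen atoms.
B: C12-H12 is the bond to hydrogen that breaks.
A: Sorted by kind of motion, the modes above 2,500 cm-1 move the first reaction's barrier by -4.1 and the second's by +0.1 kcal/mol: the first reaction's part is the lower by 4.2 kcal/mol; all other modes together move the first's by +3.5 and the second's by +0.9 kcal/mol. Looking beyond the two drawings, the zero-point step is the lower where a hydrogen is among the atoms whose bonds form or break, as in 72 of 100 pairs of this kind. The modes above 2,500 cm-1 are the stretches of the bonds to hydrogen; in the first reaction the one such bond that breaks has no stretch of that kind at the saddle point: it has become the motion over the barrier, which carries no zero-point energy: so the first reaction's barrier with zero-point energy falls.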